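We begin with the ring in which the bonds change, and we put the whole step on the board: `FC(F)(F)[C:5](=[NH:1])[O:3][CH2:9]/[CH:6]=[CH:7]/c1ccc(Br)cc1>>FC(F)(F)[C:5]([NH:1][C@H:7](c1ccc(Br)cc1)[CH:6]=[CH2:9])=[O:3]`. Let us walk along the left-hand structure atom by atom. N1 is doubly bonded to C5, which carries the trifluoromethyl group and O3; O3 is joined to C9, C9 to C6, and C6 is doubly bonded to C7, which bears the bromophenyl group. N1 and C7 are the two ends of this chain. At the saddle point the reacting atoms form a ring of six atoms, and its shape is a chair. Reading across the arrow, N1-C7 forms and O3-C9 breaks. On the right-hand side C5-O3 rises to a double bond and N1-C5 drops to a single bond, while C9-C6 rises to a double bond and C6-C7 drops to a single bond.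

The step drawn here, read from left to right, is a [3,3]-sigmatropic rearrangement of an allylic imidate to an amide (the Overman type).

We locate the saddle point and the minima on both sides at B3LYP-D3(BJ)/def2-SVP, in the gas phase, and every other level on our board is a single point on those structures. Three questions stand open. How high is the barrier at each level? What reaction energy does each level give? By how much does each barrier differ from the one at the level of the geometry?

Energies are given in electronic energy at B3LYP-D3(BJ)/def2-SVP in the gas phase and a barrier is counted from the reactant at its lowest located minimum, unless something else is named. We start with the level that gave us the structures. For the passage through the chair, the calculation gives a barrier that comes to 31.1 kcal/mol in electronic energy above the reactant at its lowest located minimum at B3LYP-D3(BJ)/def2-SVP in the gas phase. Across the whole step we write down a -14.8 kcal/mol reaction energy in electronic energy between the reactant and the product, each at its lowest located minimum at B3LYP-D3(BJ)/def2-SVP in the gas phase.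

Now we turn to the next level on our board. For the climb we write a barrier that comes to 36.0 kcal/mol in electronic energy above the reactant at its lowest located minimum at ωB97M-V/def2-TZVP//B3LYP-D3(BJ)/def2-SVP in the gas phase. The whole step carries a -13.9 kcal/mol reaction energy in electronic energy between the reactant and the product, each at its lowest located minimum at ωB97M-V/def2-TZVP//B3LYP-D3(BJ)/def2-SVP in the gas phase. From B3LYP-D3(BJ)/def2-SVP to ωB97M-V/def2-TZVP//B3LYP-D3(BJ)/def2-SVP the barrier, counted from the reactant at its lowest located minimum, rises by 4.9 kcal/mol; both barriers are in electronic energy in the gas phase.

We come to the remaining level on our board. Its single points yield a barrier that comes to 36.5 kcal/mol in electronic energy above the reactant at its lowest located minimum at ωB97X-D/def2-TZVP//B3LYP-D3(BJ)/def2-SVP in the gas phase. For the whole step we have a -15.1 kcal/mol reaction energy in electronic energy between the reactant and the product, each at its lowest located minimum at ωB97X-D/def2-TZVP//B3LYP-D3(BJ)/def2-SVP in the gas phase. From B3LYP-D3(BJ)/def2-SVP to ωB97X-D/def2-TZVP//B3LYP-D3(BJ)/def2-SVP the barrier, counted from the reactant at its lowest located minimum, rises by 5.4 kcal/mol; both barriers are in electronic energy in the gas phase.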